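`C[C:8]1(C)O[C:2](O)=[CH:6][C:9]1=[O:7]`

On seeing the structures, the forecaster pictured a shift of the quaternary carbon C8 across the ring. The drawn structures set out what must happen. The reactant `C[C:8]1(C)O[C:2](O)=[CH:6][C:9]1=[O:7]` is a five-membered ring in which C8, bearing two methyl groups, is joined to the ring oxygen and to the carbonyl carbon C9. C2 carries the hydroxyl group, is joined to the same ring oxygen, and is double-bonded to C6. In the product `C[C:8]1(C)O[C:2]1(O)[CH:6]=[C:9]=[O:7]` the bond C8-C9 breaks and the bond C8-C2 forms. C8, C2 and the ring oxygen then make a three-membered ring, and C6, C9 and O7 stand outside it as a cumulated chain. With labels the step reads `C[C:8]1(C)O[C:2](O)=[CH:6][C:9]1=[O:7]>>C[C:8]1(C)O[C:2]1(O)[CH:6]=[C:9]=[O:7]`. The reacting atoms C8, C2, C6 and C9 form a ring of four atoms at the transition state.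

The forecaster reasoned that the reactant draws stability from the hydroxyl group, the ring double bond and the carbonyl group standing in conjugation, and that this conjugation would be destroyed. It reasoned that the product joins a three-membered ring to a cumulated unit, and that both would be high in energy. The step was therefore expected to be strongly uphill, so the transition state should be late. The forecaster pictured the breaking bond as considerably stretched there, and it expected the forming bond to be already fairly short. For the barrier, the forecaster argued that a carbon-carbon single bond would have to be cut in a conjugated ring with no anionic or radical help, and that the cost should be high on that account. The forecaster thought that the two methyl groups on C8 and the hydroxyl group on C2 would ease the bridged arrangement a little. It reasoned that the oxygen already bridging C8 and C2 would keep the geometric demand of the ring closure small.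

The calculation can now be set beside this reasoning, geometry first. It locates a saddle point with a single imaginary frequency of 518i cm-1, and the path runs in one stage. In the reactant the calculation gives a C8-C9 distance of 1.55 Å at the reactant end of the path, and in the product it gives a C8-C2 distance of 1.49 Å at the product end of the path. Between these two ends, the saddle point shows C8-C2 at 1.84 Å and C8-C9 at 2.20 Å at the transition state. Within the imaginary mode, C8-C9 makes up 62% of the stretching of the two forming and breaking bonds in the imaginary mode, and C8-C2 makes up 38% of the stretching of the two forming and breaking bonds in the imaginary mode.

How far has each bond changed at that point? Here by bond order is meant the Wiberg bond order in the IAO basis, by charge the IAO charge, at B3LYP-D3(BJ)/def2-SVP. The calculation gives a bond order of 0.43 for C8-C2 at the transition state and a bond order of 0.28 for C8-C9. On the same scale, C8-C2 has made 47% of its change in bond order, and C8-C9 has made 69% of its change in bond order. For the pair, the two forming and breaking bonds have made 58% of their change in bond order on average. The chain that leaves the ring shows a bond order of 1.51 for C9-C6, a bond order of 1.91 for C9-O7 and a bond order of 1.09 for C2-C6. The charge on the migrating carbon is given as 0.19 e on C8 at the reactant end of the path and 0.11 e on C8 at the transition state.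

The energies come next, and their convention has to be fixed: energies are given in electronic energy at ωB97M-V/def2-TZVP//B3LYP-D3(BJ)/def2-SVP in the gas phase, unless something else is named, and a barrier is counted from the minimum at the reactant end of the path. For the step from ring to ring the calculation gives a reaction energy of 40.2 kcal/mol in electronic energy between the minima at the two ends of the path at ωB97M-V/def2-TZVP//B3LYP-D3(BJ)/def2-SVP in the gas phase. For the climb to the saddle point it gives a barrier of 77.6 kcal/mol in electronic energy above the minimum at the reactant end of the path at ωB97M-V/def2-TZVP//B3LYP-D3(BJ)/def2-SVP in the gas phase.

The verdicts can be taken item by item. On the forming bond: the blind forecast of 1.95 Å for C8-C2 at the transition state came out 0.11 Å too long, which counts as a hit. On the breaking bond: the forecast of 2.15 Å for C8-C9 came out 0.05 Å too short, which counts as a hit. On the position of the saddle point along the path: the blind forecast that the transition state would be late does not hold: this is a central transition state. On the height of the barrier: the blind forecast of 56.0 kcal/mol for the barrier in electronic energy above the minimum at the reactant end of the path at ωB97M-V/def2-TZVP//B3LYP-D3(BJ)/def2-SVP in the gas phase came out 21.6 kcal/mol too low.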